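What can be read off before anything is computed? The methyl member is drawn as `C/[CH:1]=[CH:5]/[CH:3]=[CH2:2].O=C1C=CC(=O)[CH:6]=[C:4]1Br>>C[C@H:1]1[CH:5]=[CH:3][CH2:2][C@@:4]2(Br)C(=O)C=CC(=O)[C@@H:6]12` and the bromo member as `Br/[CH:1]=[CH:5]/[CH:3]=[CH2:2].O=C1C=CC(=O)[CH:6]=[C:4]1Br>>O=C1C=CC(=O)[C@@H:6]2[C@H:1](Br)[CH:5]=[CH:3][CH2:2][C@:4]12Br`. The dienophile `O=C1C=CC(=O)[C:4](Br)=[CH:6]1` is the same in both and carries a bromine on C4, while C6 bears only a hydrogen. Two bonds form, C2-C4 and C1-C6. The one change sits directly on C1, an atom that takes up a new bond: a methyl group in the diene `C=C/C=C/C`, a bromine in the diene `C=C/C=C/Br`.

What should that change do to the barrier? The forecaster reasoned that the methyl group would act as a mild donor and would raise the occupied level of the diene. The forecaster reasoned that the bromine on C1 would pull on the diene and would lower that level. The forecaster expected a small repulsion as well between the two bromines in the forming ring. The forecaster concluded that the bromo diene would face the higher barrier and that the methyl member would lie below it by a definite gap.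

The level is ωB97M-V/def2-TZVP//B3LYP-D3(BJ)/def2-SVP in the gas phase and the energies are given in electronic energy, unless something else is named; a barrier is counted from the separated molecules. The blind forecast that the methyl member would have the lower barrier holds: the barrier in electronic energy above the separated molecules at ωB97M-V/def2-TZVP//B3LYP-D3(BJ)/def2-SVP in the gas phase for the bromo member, 15.8 kcal/mol, is higher than that for the methyl member, 12.7 kcal/mol. On the size of the gap, the blind forecast of 2.5 kcal/mol for the gap by which the methyl member would lie below the other, both barriers taken in electronic energy above the separated molecules at ωB97M-V/def2-TZVP//B3LYP-D3(BJ)/def2-SVP in the gas phase, came out 0.6 kcal/mol too small, which counts as a hit. What is the computed difference itself? The barrier in electronic energy above the separated molecules at ωB97M-V/def2-TZVP//B3LYP-D3(BJ)/def2-SVP in the gas phase of the bromo member lies 3.1 kcal/mol above that of the methyl member.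

The barrier is one number; what has to be known next is how each saddle point is built. The group stands on C1. The bond to look at next is C1-C6, the new bond at that atom. How is progress to be counted? Bond orders are Wiberg bond orders in the IAO basis, at B3LYP-D3(BJ)/def2-SVP. The two members are about the same in the C1-C6 distance and the mean share of their change in bond order that the two forming bonds have made, all at the transition state.

What of the new bond at the other end of the diene, C2-C4, on the carbon with the dienophile's bromine? C2-C4 at the transition state of the methyl member, 2.24 Å, is longer than that bond at the transition state of the bromo member, 2.20 Å. Do the two forming bonds stand in balance within each member? In the methyl member, C2-C4 at the transition state of the methyl member, 2.24 Å, is longer than C1-C6, 2.20 Å. In the bromo member, C2-C4 at the transition state of the bromo member, 2.20 Å, and C1-C6, 2.22 Å, are about the same, and at the transition state of the bromo member, C2-C4 and C1-C6 are about equally far along. Is there one number for the evenness of the two bonds? The synchronicity at the transition state of the bromo member, 1.00, is larger than that at the transition state of the methyl member, 0.94.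

Where on the path do the two saddle points stand? The transition state is early in both members. Where does the step end? The reaction energy in electronic energy between the separate, relaxed molecules of the two sides at ωB97M-V/def2-TZVP//B3LYP-D3(BJ)/def2-SVP in the gas phase for the bromo member, -44.7 kcal/mol, is lower than that for the methyl member, -43.2 kcal/mol. What do the barriers look like at the geometry's own level? The barrier in electronic energy above the separated molecules at B3LYP-D3(BJ)/def2-SVP in the gas phase for the methyl member, 6.2 kcal/mol, is lower than that for the bromo member, 9.0 kcal/mol.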